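`C[Si](C)(C)[C@H:8]1[C:9](=O)[CH:3]=[C:7]1F`

Look first at what sits on the four-membered ring. Count its atoms with me: C8, C9, C3 and C7, four in all. C8 carries a trimethylsilyl group and one hydrogen, and it is the only saturated carbon of the ring. Its neighbour C7 carries a fluorine, and C7 is double-bonded to C3, which bears one hydrogen. The fourth ring atom, C9, is the carbonyl carbon, bonded to both C3 and C8. That places the silyl group on one end of C9-C8 and the carbonyl oxygen on the other, and the fluorine stands on the next carbon round from C8. Here is the reaction as drawn: `C[Si](C)(C)[C@H:8]1[C:9](=O)[CH:3]=[C:7]1F>>C[Si](C)(C)/[CH:8]=[C:7](/F)[CH:3]=[C:9]=O`.

As drawn, from left to right, this step is an electrocyclic ring opening of a cyclobutenone to a vinylketene.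

Which bonds change? Compare the two sides atom by atom, and you see that C9-C8 breaks. No ring is left on the right-hand side: the chain runs C8, C7, C3, C9 and ends in the oxygen. C9-C3 rises to a double bond, so C9 carries double bonds to both C3 and its oxygen. C7-C8 rises to a double bond, and C3-C7 drops to a single bond. The silyl group stays on C8 and the fluorine stays on C7.

Before you reach for any number, ask what the structures alone suggest. What might a forecaster make of them? The forecaster reasoned that the trimethylsilyl group on C8 would rotate outward and donate into the breaking bond, but mistook the direction: the drawn product has the silyl group cis to C3, which means inward rotation. That donation, the forecaster argued, should ease the opening by stabilising the electron-deficient terminus, but this is probably mistaken too, as a silyl group there is usually seen as accepting electron density from the breaking bond. The forecaster thought that the fluorine on C7 would withdraw electron density from the double bond that must migrate. This should lower the energy of the delocalized transition state somewhat. The forecaster concluded that both groups should bring the barrier below that of the bare ring. The forecaster expected a transition state roughly midway along the bond breaking, with the pi system part way through its reorganisation. It expected one smooth stage through one saddle point, with no intermediate.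

Now let us walk the path from the reactant end. The level is B3LYP-D3(BJ)/def2-SVP in the gas phase and the energies are given in electronic energy, unless something else is named; a barrier is counted from the minimum at the reactant end of the path. For the bonds you need one more convention. Bond orders are Wiberg bond orders in the IAO basis. Keep your eye on C9-C8, the one bond that breaks. 25% into the stretch of the path in which the bonds change, the electronic energy at B3LYP-D3(BJ)/def2-SVP in the gas phase stands at 12.6 kcal/mol above the minimum at the reactant end of the path; C9-C8 is 1.86 Å long (bond order 0.69).

Where on the path do you meet the saddle point? The transition state comes at 53% of the stretch of the path in which the bonds change. And at what point is the breaking bond half gone? C9-C8 is half changed at 47% of that stretch. As for the place of the saddle point, the blind forecast that the transition state would be central holds: judged by how far the bond changes have come, the transition state is central.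

How high does the molecule have to go to get there? The calculation gives a barrier of 18.2 kcal/mol in electronic energy above the minimum at the reactant end of the path at B3LYP-D3(BJ)/def2-SVP in the gas phase. Next to that stands a barrier of 20.7 kcal/mol in electronic energy above the minimum at the reactant end of the path at ωB97M-V/def2-TZVP//B3LYP-D3(BJ)/def2-SVP in the gas phase. On the height, the blind forecast of 24.0 kcal/mol for the barrier in electronic energy above the minimum at the reactant end of the path at B3LYP-D3(BJ)/def2-SVP in the gas phase lies 5.8 kcal/mol over the calculated value.

Now move on beyond the saddle point. Look once more at the breaking bond. 74% into the stretch of the path in which the bonds change, the electronic energy at B3LYP-D3(BJ)/def2-SVP in the gas phase stands at 15.2 kcal/mol above the minimum at the reactant end of the path; C9-C8 is 2.34 Å long (bond order 0.22). The point at 74% of that stretch is not the path's end: its energy stands 17.8 kcal/mol above the minimum at the product end of the path. The step shows a -2.6 kcal/mol reaction energy in electronic energy between the minima at the two ends of the path at B3LYP-D3(BJ)/def2-SVP in the gas phase. And how many stages does the path have? The blind forecast that the path would run in one stage holds: the path runs in one stage.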